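`CC(C)(C)[C:7]([CH2:6][O:3][CH:4]=[CH2:8])=[CH2:1]`

A tert-butyl group sits on C7, the one carbon of the reacting framework that bears no hydrogen. C7 is doubly bonded to the terminal methylene carbon C1 and singly bonded to the methylene carbon C6, and C6 carries the oxygen atom O3. On its other side O3 is bonded to C4, a carbon with one hydrogen, which is doubly bonded to the terminal methylene carbon C8. The reactant is the open-chain ether `CC(C)(C)[C:7]([CH2:6][O:3][CH:4]=[CH2:8])=[CH2:1]`, and the atoms C1, C7, C6, O3, C4 and C8 make up a chain of six with a carbon-carbon double bond at each end. No group other than the tert-butyl group stands on this chain; every other position carries hydrogen.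

The step joins the two ends of the chain: C8-C1 forms, and O3-C6 breaks in the same step. C4-O3 rises to a double bond and C6-C7 rises to a double bond, while C8-C4 drops to a single bond and C7-C1 drops to a single bond. At the transition state the six reacting atoms form a ring of boat shape.

The product `CC(C)(C)[C:7](=[CH2:6])[CH2:1][CH2:8][CH:4]=[O:3]` is an open-chain aldehyde. C4 is now the aldehyde carbon, still with its one hydrogen, and O3 is its carbonyl oxygen, bonded to C4 alone. C1 and C8 are methylene links in the chain that runs from C7 to C4. The tert-butyl group stays on C7, and C6, which bore the oxygen in the reactant, is now a terminal methylene carbon on C7.

54 reactions that we have computed ourselves make up a card of this reaction's class: each, as drawn, a Claisen-type [3,3]-sigmatropic rearrangement of an allyl vinyl or allyl aryl ether, sulfide or amine, each with a path that joins its two ends; all of them are computed here along the path that passes through a boat-shaped saddle point, and start from a 5-substituted allyl vinyl ether. The level is ωB97M-V/def2-TZVP//B3LYP-D3(BJ)/def2-SVP in the gas phase, the energies are electronic, and a barrier counts from the minimum at the reactant end of the path. From 33.5 kcal/mol to 37.6 kcal/mol run the middle eight tenths of the card's barriers; the median of all is 35.9 kcal/mol. As an estimate for a member left out, the median of the others has a mean absolute error of 1.3 kcal/mol; for 83% of the members it lies within two kcal/mol. Left out in its turn, this reaction is given 35.8 kcal/mol. The calculation gives a barrier of 38.0 kcal/mol. That lies over the upper end of the span of the card's middle eight tenths. The estimate came out 2.2 kcal/mol too low, a miss larger than the card's mean error of 1.3 kcal/mol. At the saddle point, C8-C1 measures 2.31 Å to 2.43 Å in eight of ten of the card's reactions, 2.38 Å by the card's estimate and 2.43 Å in the calculation; O3-C6 measures 1.87 Å to 1.97 Å in eight of ten of the card's reactions, 1.94 Å by the card's estimate and 1.99 Å in the calculation. Judged by how far the bond changes have come, the transition state is central.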